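In `CC[C:8](C)=[C:1]=O.CCC[CH:6]=[O:4]>>CCC[C@@H:6]1[C@:8](C)(CC)[C:1](=O)[O:4]1`, an ethyl group and a methyl group sit on C8, and a propyl chain and a hydrogen atom sit on C6. As drawn, from left to right, this step is a [2+2] cycloaddition of a ketene with a carbonyl compound to a beta-lactone. The ketene is a chain of three atoms joined by two double bonds: C8, C1 and an unlabelled oxygen. C1 stands between C8 and that oxygen, and it carries neither a hydrogen atom nor an alkyl group. C8 carries no hydrogen atom either. The aldehyde brings its carbonyl group, C6 double-bonded to O4, with the propyl chain and the hydrogen atom on the carbon and no substituent on O4. Neither molecule has a formal charge, a ring or a stereocentre.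

Two bonds form, each joining an atom of the ketene to an atom of the aldehyde. C8-C6 is a new carbon-carbon bond, and C1-O4 is a new carbon-oxygen bond. In the same step, C8-C1 drops to a single bond, and C6-O4 drops to a single bond. The double bond between C1 and its unlabelled oxygen stands unchanged in the drawing. No hydrogen atom changes its place, and the ethyl, methyl and propyl groups stay on the atoms that bore them.

New in the product is a four-membered ring of C6, C8, C1 and O4. C8 now bears four carbon substituents: the methyl group, the ethyl group, C6 and C1. C6 bears the propyl chain, the hydrogen atom, C8 and O4, and C1 is a ring carbonyl carbon bonded to O4. C6 and C8 are now stereocentres, each drawn with a defined configuration.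

In this class two molecules meet at the saddle point; level, geometries and harmonic frequencies: B3LYP-D3(BJ)/def2-SVP; ideal gases, 298.15 K, 1 atm each; barriers count from the separated molecules. Added here are the changes in zero-point energy and thermal enthalpy and the entropy term, which is minus the temperature times the change in entropy. 22.3 kcal/mol in electronic energy, 37.3 kcal/mol in free energy: a correction of +15.0 kcal/mol. The entropy term alone comes to +14.4 kcal/mol: at the saddle point two molecules move as one unit, and free motion has turned into vibration. Four in five of 380 counted reactions of the class show a correction from +13.6 kcal/mol to +15.1 kcal/mol, median +14.2 kcal/mol; here it lies inside that range. Among these reactions a correction of +14.2 kcal/mol brought the electronic barrier to the one in free energy, within a margin of 0.9 kcal/mol, in at least four cases in five. This reaction's own sum, 36.5 kcal/mol, misses the computed 37.3 kcal/mol by 0.8 kcal/mol: inside the margin.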